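Six atoms form the ring in which the bonds change at the exo saddle point of the step `CS[c:1]1o[cH:4][cH:5][cH:7]1.COC(=O)OC[CH:9]=[O:6]>>COC(=O)OC[C@H:9]1[C@@:1]2(SC)O[C@H:4]([CH:5]=[CH:7]2)[O:6]1`: C1, C7, C5, C4, O6 and C9. The step drawn here, read from left to right, is a hetero-Diels-Alder reaction of a diene with a heterodienophile. In the furan ring of `CS[c:1]1[cH:7][cH:5][cH:4]o1`, the ring oxygen links C1 and C4, and C1 carries the methylsulfanyl group. In `COC(=O)OC[CH:9]=[O:6]`, the carbonyl carbon C9 is double-bonded to O6 and carries a methylene group that bears the methyl carbonate. Two bonds form: C1-C9 joins the sulfur-bearing ring carbon to the carbonyl carbon, and C4-O6 joins the other ring carbon next to the oxygen to the carbonyl oxygen. In the drawn product, C9-O6 drops to a single bond, C1-C7 and C5-C4 each drop to a single bond, and C7-C5 rises to a double bond. The furan oxygen now bridges C1 and C4, and C1 holds the sulfur, the bridging oxygen, C7 and C9.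

The saddle point and the minima on both sides were optimised at B3LYP-D3(BJ)/def2-SVP. The energies at M06-2X/6-311+G(d,p) and M06-2X/6-31G(d) are single points on those same structures. What does each of these single points do to the barrier? How high does the barrier then stand at each level? And on which side of zero does the reaction energy fall at each level? Here the level is B3LYP-D3(BJ)/def2-SVP in the gas phase, energies are told in electronic energy and a barrier is measured from the separated molecules, save where something else is named.

The shifts come first, each taken from the level of the optimisation. The first single point leads off. In the calculation, set against B3LYP-D3(BJ)/def2-SVP, M06-2X/6-311+G(d,p)//B3LYP-D3(BJ)/def2-SVP raises the barrier, counted from the separated molecules, by 1.9 kcal/mol; both barriers are in electronic energy in the gas phase. The same functional with the other basis set comes next. Computed on the same structures, set against B3LYP-D3(BJ)/def2-SVP, M06-2X/6-31G(d)//B3LYP-D3(BJ)/def2-SVP moves the barrier, counted from the separated molecules, by 0.5 kcal/mol: the two values count as about the same; both barriers are in electronic energy in the gas phase. The barriers themselves now stand in the same order, with the level of the optimisation at the head. As computed, one set of structures, the saddle point and the minima on both sides as optimised at B3LYP-D3(BJ)/def2-SVP, gives a barrier in electronic energy above the separated molecules in the gas phase of 22.0 kcal/mol at B3LYP-D3(BJ)/def2-SVP, 23.9 kcal/mol at M06-2X/6-311+G(d,p) and 21.5 kcal/mol at M06-2X/6-31G(d).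

Now the two ends of the step, taken in the same order. The calculation opens this series with a reaction energy that comes to 1.9 kcal/mol between the separate, relaxed molecules of the two sides, in electronic energy at B3LYP-D3(BJ)/def2-SVP in the gas phase. Next comes a reaction energy that comes to -1.9 kcal/mol between the separate, relaxed molecules of the two sides, in electronic energy at M06-2X/6-311+G(d,p)//B3LYP-D3(BJ)/def2-SVP in the gas phase. The series closes with a reaction energy that comes to -5.4 kcal/mol between the separate, relaxed molecules of the two sides, in electronic energy at M06-2X/6-31G(d)//B3LYP-D3(BJ)/def2-SVP in the gas phase.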